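Two reactions for these notes: `CC(C)CC[CH2:8][C:9](=O)[N:5]=[N+:1]=[N-:4]>>CC(C)CC[CH2:8][N:5]=[C:9]=O.[N:1]#[N:4]` for the isobutyl member and `CN(C)C(=O)C[CH2:8][C:9](=O)[N:5]=[N+:1]=[N-:4]>>CN(C)C(=O)C[CH2:8][N:5]=[C:9]=O.[N:1]#[N:4]` for the dimethylcarbamoyl member. One class holds both reactions shown: taken from left to right as drawn, either one is a Curtius rearrangement.

Same in both members: the labelled stretch of atoms, with methylene carbon C8 bonded to carbonyl carbon C9 and the azide chain N5, N1, N4 attached to C9 through N5. Each left-hand side is one molecule, an acyl azide. Each right-hand side is two molecules: an isocyanate, in which C8 carries N5 and N5 is joined to C9, and dinitrogen, made of N1 and N4. New on the right is the bond C8-N5. Gone are C8-C9 and N5-N1. C9-N5 rises to a double bond. N1-N4 is drawn double on the left and triple on the right.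

The one thing swapped between the members is the group at the far end of the chain: an isobutyl group in the isobutyl member, a dimethylcarbamoyl group in the dimethylcarbamoyl member. On both sides of each reaction it sits on the unlabelled methylene bonded to C8. That puts it neither on an atom whose bonds change nor next to one: one carbon lies between it and C8. On the left, that methylene and C8 stand between the group and C9; on the right, the same two carbons stand between the group and N5.

Lower means more negative or less positive, and a lower member is named only where the two differ by more than 1.0 kcal/mol; only the kind of energy changes; level and medium stay B3LYP-D3(BJ)/def2-SVP and the gas phase; for both members the reaction energy is taken between the separate, relaxed molecules of the two sides, right-hand side less left-hand side; structures are not part of the comparison: reactants and products are those of B3LYP-D3(BJ)/def2-SVP, and so are the harmonic frequencies; in the free energies the temperature is 298.15 K and each molecule is an ideal gas at 1 atm; one molecule ends as two in both reactions: translation and rotation are gained at the cost of vibration, a gain of entropy that the free energy counts and the electronic energy does not.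

Taken in electronic energy, the reaction energy is -43.2 kcal/mol in the isobutyl member's case and -42.4 kcal/mol in the dimethylcarbamoyl member's: a difference of 0.8 kcal/mol, too close to call.

For the reaction energy in free energy the calculation returns -55.8 kcal/mol for the isobutyl member and -54.5 kcal/mol for the dimethylcarbamoyl member, so that the isobutyl member lies 1.3 kcal/mol lower.

On paper, the dimethylcarbamoyl member's reaction forwards and the isobutyl member's backwards add up to an exchange, whose energy is the dimethylcarbamoyl member's reaction energy less the isobutyl member's.

From electronic energy to free energy, -12.6 kcal/mol is the shift of the isobutyl member's reaction energy and -12.1 kcal/mol that of the dimethylcarbamoyl member's; the difference between the two changes by 0.5 kcal/mol, from +0.8 kcal/mol to +1.3 kcal/mol.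

In this class, where 297 pairs of 203 reactions are counted, the median shift of a reaction energy is 12.7 kcal/mol in size, the median change of a difference 0.4 kcal/mol; eight in ten differences change by 0.8 kcal/mol or less; ranking is possible in electronic energy for 148 pairs: in free energy the ranking comes out the same in 126, opposite in none, too close to call in 22; the pairs counted for the class include this pair.

For a pair of the class that was not counted, no correction is applied: the difference in electronic energy is taken over in free energy, and eight times out of ten that misses by 0.8 kcal/mol or less; in 126 of the 148 ranked pairs the lower member stays the same; a difference changes by 0.4 kcal/mol in the median, a reaction energy on its own shifts by 12.7 kcal/mol: at least twice as much; the 0.8 kcal/mol reflects how the differences scatter, not how accurate the harmonic treatment is.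

Held against that rule, this pair's difference changes by 0.5 kcal/mol, within the rule's 0.8 kcal/mol; and a ranking is possible in free energy (the isobutyl member lower) but not in electronic energy.

How often such an estimate holds was counted on some computed cases of the class; for further cases it may hold less often.

The electronic reaction energies are better taken from ωB97M-V/def2-TZVP, which on the same geometries gives -52.0 kcal/mol for the isobutyl member and -51.5 kcal/mol for the dimethylcarbamoyl member.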